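Notes on this pair, starting from the drawings: `CS[C:3](=[S:5])[O:8][C:2](C)([CH3:4])C(F)(F)F` is the trifluoromethyl member, `CS[C:3](=[S:5])[O:8][C:2](C)([CH3:4])C(C)=O` the acetyl member. In each, O8 joins C2 to C3. C3 is double-bonded to S5 and also carries a methylthio group. C2 carries two methyl groups, one of them C4 with H4 on it, plus the group that varies. The varied group stands directly on C2, a reacting atom. C4 and O8 are its neighbours there, and C3 and S5 lie beyond O8.

As drawn, the step is `CS[C:3](=[S:5])[O:8][C@@:2](C)(C(F)(F)F)[CH3:4]>>CS[C:3]([SH:5])=[O:8].C[C:2](C(F)(F)F)=[CH2:4]`, and the same labels serve for the acetyl member. H4-S5 forms, H4-C4 and C2-O8 break, C4-C2 and O8-C3 each rise to a double bond, and C3-S5 drops to a single bond.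

From the structures alone the forecaster reasoned that C2 would carry some positive character at the transition state. It argued that the trifluoromethyl group should destabilize that character and offer nothing to the forming double bond. The forecaster expected the acetyl carbonyl to conjugate with that forming double bond. It concluded that the acetyl member would have the lower barrier, and it guessed a figure for the gap.

Unless something else is named, an energy here is an electronic energy at ωB97M-V/def2-TZVP on geometries from B3LYP-D3(BJ)/def2-SVP in the gas phase, and a barrier is counted from the reactant at its lowest located minimum. The ordering: the blind forecast that the acetyl member would have the lower barrier holds: the barrier in electronic energy above the reactant at its lowest located minimum at ωB97M-V/def2-TZVP//B3LYP-D3(BJ)/def2-SVP in the gas phase for the trifluoromethyl member, 39.9 kcal/mol, is higher than that for the acetyl member, 37.7 kcal/mol. As for the size of the gap, the blind forecast of 5.0 kcal/mol for the gap by which the acetyl member would lie below the other, both barriers taken in electronic energy above the reactant at its lowest located minimum at ωB97M-V/def2-TZVP//B3LYP-D3(BJ)/def2-SVP in the gas phase, came out 2.8 kcal/mol too large. Member to member, the barrier in electronic energy above the reactant at its lowest located minimum at ωB97M-V/def2-TZVP//B3LYP-D3(BJ)/def2-SVP in the gas phase of the trifluoromethyl member lies 2.2 kcal/mol above that of the acetyl member. For comparison, the barrier in electronic energy above the reactant at its lowest located minimum at B3LYP-D3(BJ)/def2-SVP in the gas phase for the trifluoromethyl member, 33.1 kcal/mol, is higher than that for the acetyl member, 29.7 kcal/mol.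

Now the transition states, where in both members the reacting atoms form a ring of six atoms. Bond orders are Wiberg bond orders in the IAO basis, at B3LYP-D3(BJ)/def2-SVP. The varied group sits on C2. The bond to ask about next is C2-O8. C2-O8 at the transition state of the acetyl member, 2.16 Å, is longer than that bond at the transition state of the trifluoromethyl member, 2.11 Å. Then the two distances to H4, from C4 and to S5. H4-C4 at the transition state of the acetyl member, 1.20 Å, is shorter than that bond at the transition state of the trifluoromethyl member, 1.24 Å, and H4-S5 at the transition state of the trifluoromethyl member, 1.79 Å, is shorter than that bond at the transition state of the acetyl member, 1.91 Å.

How far has each structure come overall? On average the three forming and breaking bonds stand at 47% of their change in bond order at the transition state of the trifluoromethyl member, and on average the three forming and breaking bonds stand at 42% of their change in bond order at the transition state of the acetyl member. Along the path, the transition state is central in both members.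

Which bond stands where within each member? At the transition state of the acetyl member, C2-O8 is further along than H4-S5, and C2-O8 is further along than H4-C4 at the transition state of the acetyl member. The same question goes to the three bonds of the other member. C2-O8 is further along than H4-S5 at the transition state of the trifluoromethyl member, and C2-O8 is further along than H4-C4 at the transition state of the trifluoromethyl member. For the two bonds to H4, at the transition state of the trifluoromethyl member, H4-C4 and H4-S5 are about equally far along.

How evenly do the bonds change? The synchronicity at the transition state of the trifluoromethyl member, 0.76, is larger than that at the transition state of the acetyl member, 0.65.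

Where does the step end? The reaction energy in electronic energy between the separate, relaxed molecules of the two sides at ωB97M-V/def2-TZVP//B3LYP-D3(BJ)/def2-SVP in the gas phase for the acetyl member, 10.5 kcal/mol, and that for the trifluoromethyl member, 10.2 kcal/mol, are about the same.

And the H4-S5 distance at the transition state: does it go with the barrier in this pair?

In this pair the lower barrier in electronic energy above the reactant at its lowest located minimum at ωB97M-V/def2-TZVP//B3LYP-D3(BJ)/def2-SVP in the gas phase goes with the longer H4-S5 distance at the transition state.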